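The question: how high is the barrier of the step `C=[C:4](N)[N:5](N)[C:1](=O)[O:7]C>>C=[C:4](N)[O:7]C.N[N:5]=[C:1]=O`, how long are the changing bonds at its transition state, and where on the path does that transition state lie?

To the forecaster the structures at once suggested a one-step migration of the alkoxy group from C1 to C4. As drawn, C4 is bonded to the methylene end, to an amino group and to N5. N5 carries an amino group of its own and is bonded to C1. C1 carries the carbonyl oxygen and O7, and O7 bears the methyl group. On the product side O7 sits on C4, and N5 and C1 are joined by a double bond in a cumulated chain that ends in the carbonyl oxygen. So C4-O7 forms, N5-C4 breaks, C1-O7 breaks and N5-C1 rises to a double bond.

The forecaster pictured a four-centre shift with all of this happening in one motion. It reasoned that such a shift would be electronically unfavourable. The forecaster judged C4 to be a poor target for attack by O7, and it thought that N5 would have to leave from that same carbon. Two features should help. The cumulated bond growing at C1 was thought to push out the alkoxy group. The amino group on C4 should stabilise positive character at that carbon as N5 begins to leave. The forecaster reasoned too that the amino group on N5 would make N5 a better partner for the forming cumulene. Even so, the forecaster concluded that the barrier would lie in the range it assigned to concerted four-centre migrations. At the transition state the ring should be fairly symmetric, with the new C4-O7 bond partly formed and the N5-C4 bond stretched. The forecaster argued that bond making and bond breaking would be comparable in progress and that the overall step would be close to thermoneutral. That should place the transition state in the middle of the path.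

Now the calculation, beginning with the energy. Barriers are counted from the minimum at the reactant end of the path; unless something else is named they are given in electronic energy, in the gas phase, at M06-2X/def2-TZVP//B3LYP-D3(BJ)/def2-SVP. The overall step comes out as a reaction energy of 25.0 kcal/mol in electronic energy between the minima at the two ends of the path at M06-2X/def2-TZVP//B3LYP-D3(BJ)/def2-SVP in the gas phase. At this level and between these minima, the step is more uphill than the forecaster's guess of close to thermoneutral. For the climb itself the calculation gives a 78.7 kcal/mol barrier in electronic energy above the minimum at the reactant end of the path at M06-2X/def2-TZVP//B3LYP-D3(BJ)/def2-SVP in the gas phase. The blind forecast of 44.0 kcal/mol for the barrier in electronic energy above the minimum at the reactant end of the path at M06-2X/def2-TZVP//B3LYP-D3(BJ)/def2-SVP in the gas phase was 34.7 kcal/mol too low.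

Turn now to the geometry of the saddle point, which has a single imaginary frequency of 358i cm-1. The new bond ends in the product with a C4-O7 distance of 1.35 Å at the product end of the path. The optimised saddle point has a C4-O7 distance of 1.80 Å at the transition state. The forecast of 1.95 Å for C4-O7 was 0.15 Å too long, which counts as a hit. The link between N5 and C4 runs from an N5-C4 distance of 1.43 Å at the reactant end of the path to an N5-C4 distance of 2.10 Å at the transition state. The forecast of 1.85 Å for N5-C4 was 0.25 Å too short. The bond from C1 to the migrating oxygen runs from a C1-O7 distance of 1.34 Å at the reactant end of the path to a C1-O7 distance of 1.47 Å at the transition state.

The bonds can also be followed through their electrons. By bond order is meant the Wiberg bond order in the IAO basis, by charge the IAO charge, at B3LYP-D3(BJ)/def2-SVP. The saddle point carries a C4-O7 bond order of 0.43 at the transition state, an N5-C4 bond order of 0.26 and a C1-O7 bond order of 0.76. The link between the nitrogen and the carbonyl carbon stands at an N5-C1 bond order of 1.42. The bond order of N5-C4 at the transition state, 0.26, is smaller than that of C1-O7, 0.76. In terms of progress, C4-O7 stands at 40% of its change in bond order at the transition state, and N5-C4 stands at 74% of its change in bond order. C1-O7 stands at 28% of its change in bond order. At the transition state, N5-C4 is further along than C4-O7, and at the transition state, C1-O7 is less advanced than N5-C4. The lead of N5-C4 over C4-O7 is larger than the forecaster's guess of comparable progress implied.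

The ring atoms can be followed by their charges. At the nitrogen the calculation has N5 with a charge of -0.10 e at the reactant end of the path and N5 with a charge of -0.33 e at the transition state. Beside this stand C4 with a charge of 0.21 e at the reactant end of the path and C4 with a charge of 0.31 e at the transition state. The migrating oxygen appears as O7 with a charge of -0.34 e at the reactant end of the path and O7 with a charge of -0.27 e at the transition state. The carbonyl carbon appears as C1 with a charge of 0.55 e at the reactant end of the path and C1 with a charge of 0.49 e at the transition state.

The motion across the saddle point is shared out among the bonds: C4-O7 makes up 64% of the stretching of the three forming and breaking bonds in the imaginary mode, N5-C4 makes up 25% of the stretching of the three forming and breaking bonds in the imaginary mode, and C1-O7 makes up 11% of the stretching of the three forming and breaking bonds in the imaginary mode. The path has a single stage, and along the path N5-C4 changes before C4-O7. Along the path C1-O7 lags behind N5-C4. On average the three forming and breaking bonds stand at 47% of their change in bond order at the transition state. As to where the saddle point lies on the path, the blind forecast that the transition state would be central holds: the saddle point is central.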